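Read as drawn, `C[C:3](C(=[OH+])/[CH:5]=[CH:9]/Cl)=[CH2:2]>>C[C+:3]1C(O)=[CH:5][C@H:9](Cl)[CH2:2]1` has a methyl group on C3, a chlorine atom and a hydrogen on C9, and a single hydrogen on C5, while C2 is a methylene end. The step drawn here, read from left to right, is a Nazarov cyclisation. The reactant `C[C:3](C(=[OH+])/[CH:5]=[CH:9]/Cl)=[CH2:2]` is an open-chain cation. At its centre stands a carbon that is unlabelled in the drawing, doubly bonded to an oxygen that carries one hydrogen and the formal positive charge. This central carbon is joined on one side to C3 and on the other to C5. C3 belongs to the C2-C3 double bond and C5 to the C5-C9 double bond, so the reactant contains a line of five carbon atoms running from C2 through C3, the central carbon and C5 to C9. The C5-C9 double bond is drawn with the chlorine and the central carbon on opposite sides of it. The two ends of that line, C2 and C9, are the atoms that become joined. In the step, the new bond C2-C9 forms, C2-C3 drops to a single bond, and C5-C9 drops to a single bond. Nothing leaves the molecule: reactant and product are isomers and carry the same overall positive charge. The product `C[C+:3]1C(O)=[CH:5][C@H:9](Cl)[CH2:2]1` contains a new five-membered ring of carbon atoms. C3 now bears the formal positive charge along with its methyl group, the oxygen is a neutral hydroxy group on a carbon double-bonded to C5, and C9 is a stereocentre bearing chlorine and hydrogen. Geometries from B3LYP-D3(BJ)/def2-SVP; on them electronic energies in the gas phase, barriers from the reactant at its lowest located minimum. This step's barrier reads 18.4 kcal/mol at M06-2X/def2-TZVP and 17.4 kcal/mol at ωB97M-V/def2-TZVP, a move by -1.0 kcal/mol. The 130 steps of its class computed alike show -0.7 kcal/mol in the median for that change, eight of ten between -1.4 kcal/mol and -0.2 kcal/mol: this step lies inside that span. The barrier at M06-2X/def2-TZVP with the class's median added came within 0.7 kcal/mol of the barrier at ωB97M-V/def2-TZVP in eight of ten or more of these steps: allow for as much on a next step of the class. For this step the sum is 17.7 kcal/mol and the barrier at ωB97M-V/def2-TZVP 17.4 kcal/mol: 0.3 kcal/mol apart, within the allowance; with nothing added the two barriers lie 1.0 kcal/mol apart; this step is itself among the 130 steps counted.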